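`CCO[C@@]1(C)C[C@@H:7]2[N:8]=[N:5][C@@:4]1(C)[N:9]=[N:3]2`

Look at C4-N9 and N3-C7, the two bonds that have to break, in this reaction: `CCO[C@@]1(C)C[C@@H:7]2[N:8]=[N:5][C@@:4]1(C)[N:9]=[N:3]2>>CCO[C@@]1(C)C[CH:7]=[N:8][N:5]=[C:4]1C.[N:3]#[N:9]`. As drawn, from left to right, this step is a retro-Diels-Alder loss of dinitrogen from the bicyclic adduct of an azine and an alkene. What does the reactant look like? It is a bicycle with bridgeheads C4 and C7, joined by three bridges of two atoms each: N5 and N8 with their double bond, N9 and N3 with theirs, and a two-carbon bridge. What sits at the bridgeheads? C4 carries a methyl group and is bonded to the bridge carbon that holds an ethoxy group and a second methyl group; C7 carries a hydrogen and is bonded to the methylene of that bridge. And what do you get? With C4-N9 and N3-C7 broken, N9 and N3 leave as dinitrogen, with N9-N3 as its triple bond. The other product is a six-membered ring of four carbons and two nitrogens, in which C4-N5 rises to a double bond, C7-N8 rises to a double bond and N8-N5 drops to a single bond. Geometries from B3LYP-D3(BJ)/def2-SVP; on them electronic energies in the gas phase, barriers from the reactant at its lowest located minimum. At M06-2X/def2-TZVP this step's barrier is 10.4 kcal/mol, at ωB97M-V/def2-TZVP 11.7 kcal/mol: a move by +1.3 kcal/mol. Eight of ten of the 376 steps of its class computed alike show a move between +1.2 kcal/mol and +1.5 kcal/mol, with a median of +1.3 kcal/mol: this step lies inside that span. The barrier at ωB97M-V/def2-TZVP of a next step computed alike is estimated by its barrier at M06-2X/def2-TZVP with the class's median added, give or take 0.2 kcal/mol: eight of ten or more of the counted steps lay inside. If nothing is added, this step's barrier at M06-2X/def2-TZVP is 1.3 kcal/mol off the one at ωB97M-V/def2-TZVP; adding the median gives 11.7 kcal/mol and leaves 0.0 kcal/mol: within the allowance. This step belongs to the 376 steps counted.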